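Notes to self on the ring opening `C[c:9]1[n:4][cH:1][n:2](C)[c:3]1C>>C[C:9](=[N+:4]=[CH-:1])/[C:3](C)=[N:2]/C`. Start with what is drawn. The reactant `C[c:9]1[n:4][cH:1][n:2](C)[c:3]1C` is a five-membered ring with two nitrogens and three carbons. N2 carries a methyl group, C3 and C9 each carry a methyl group, and C1 carries only a hydrogen and sits between N2 and N4. The product `[CH-:1]=[N+:4]=[C:9](C)/[C:3](C)=[N:2]/C` is an open chain: C1 is drawn with a negative formal charge at the chain end, N4 with a positive one, and N2 ends up as an imine nitrogen that keeps its methyl group.

The bond list is short. N2-C1 breaks, and nothing new forms. In the drawings N2-C3 and N4-C9 each rise to a double bond, and C3-C9 drops to a single bond.

What would one expect from the structures alone? The forecaster reasoned that the ring gives up its cyclic delocalisation and that the open chain also pays for separated charges. It reasoned that the three methyl groups would do nothing to offset this. The forecaster assumed that closing the chain back to the ring should cost only a small barrier, so the forward barrier should be roughly the energy difference to the product plus that small amount. The forecaster concluded that the saddle point should look like the open chain, with the ring bond already long, and guessed a late transition state. It reasoned that the electron shift would run continuously with the stretching of that bond, so the path should pass in one stage.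

Now along the path. Two conventions before any number. For energies: unless something else is named, an energy here is an electronic energy at B3LYP-D3(BJ)/def2-SVP in the gas phase, and a barrier is counted from the minimum at the reactant end of the path. For the bonds: the bond orders are of Wiberg's kind, in the IAO basis.

The thing to watch is the contact between the methylated nitrogen and the carbon that bears the hydrogen. In the calculation, at 27% of the stretch of the path in which the bonds change the electronic energy at B3LYP-D3(BJ)/def2-SVP in the gas phase is 42.1 kcal/mol above the minimum at the reactant end of the path, with N2-C1 at 1.80 Å (bond order 0.86).

Next, look at the same contact close to the product end of the stretch, and at the energy that goes with it. There, at 99% of that stretch the energy is 67.4 kcal/mol, with N2-C1 at 2.74 Å (bond order 0.14).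

Where does the transition state lie? The transition state lies at 91% of the stretch of the path in which the bonds change. On its position: the blind forecast that the transition state would be late holds: judged by how far the bond changes have come, the transition state is late.

How does the path run as a whole? The forecast that the path would run in one stage holds: along the path the bonds change in one stage.

How high is the top? The path's own level yields a barrier in electronic energy above the minimum at the reactant end of the path at B3LYP-D3(BJ)/def2-SVP in the gas phase that comes to 67.5 kcal/mol. A single-point energy on the same geometries leads to a barrier in electronic energy above the minimum at the reactant end of the path at ωB97M-V/def2-TZVP//B3LYP-D3(BJ)/def2-SVP in the gas phase that comes to 72.5 kcal/mol. As for the height, the blind forecast of 65.0 kcal/mol for the barrier in electronic energy above the minimum at the reactant end of the path at B3LYP-D3(BJ)/def2-SVP in the gas phase was 2.5 kcal/mol too low.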